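`CC(C)C[C-:7]([CH:5]=[CH2:3])[N+:4](C)=[CH2:1]>>CC(C)C[C:7]1=[CH:5][CH2:3][CH2:1][N:4]1C`

`C[Si](C)(C)[C-:7]([CH:5]=[CH2:3])[N+:4](C)=[CH2:1]>>C[Si](C)(C)[C:7]1=[CH:5][CH2:3][CH2:1][N:4]1C`

The two reactions shown share their class: either one, taken from left to right as drawn, is a 1,5-electrocyclisation of a C-vinyl azomethine ylide.

One thing differs between the two drawings: the group on C7, isobutyl in the isobutyl member and trimethylsilyl in the trimethylsilyl member. On the left-hand side of each reaction stands an open chain. C7 carries the formal negative charge and is bonded to N4, which carries the formal positive charge and a double bond to the methylene end C1. C7 is also bonded to C5, and C5 is double-bonded to the methylene end C3. On the right-hand side stands a neutral five-membered ring made of C7, C5, C3, C1 and N4, and both formal charges are gone. The new bond is C1-C3, and it closes the ring. C7-C5 rises to a double bond. N4-C1 drops to a single bond, and C5-C3 drops to a single bond. In the isobutyl member the group is joined to C7 through its methylene carbon, and in the trimethylsilyl member through silicon. On both sides of each reaction the group stands directly on C7, an atom whose bonds change, and C7 is bonded to neither end of the new bond C1-C3.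

For both members the reaction energy is taken between the reactant and the product, each at its lowest located minimum, right-hand side less left-hand side; the structures of reactants and products were optimised once, at B3LYP-D3(BJ)/def2-SVP, and their harmonic frequencies come from that level too; lower means more negative or less positive, and a lower member is named only where the two differ by more than 1.0 kcal/mol; only the kind of energy changes; level and medium stay B3LYP-D3(BJ)/def2-SVP and the gas phase; the conditions behind a free energy are an ideal gas at 1 atm for each molecule, and 298.15 K.

Taken in electronic energy, the reaction energy is -39.2 kcal/mol in the isobutyl member's case and -41.0 kcal/mol in the trimethylsilyl member's; the trimethylsilyl member's reaction energy is the lower of the two, by 1.8 kcal/mol.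

The isobutyl member's reaction energy in free energy amounts to -36.9 kcal/mol, the trimethylsilyl member's to -39.1 kcal/mol: the trimethylsilyl member is lower in reaction energy by 2.2 kcal/mol.

The difference, the trimethylsilyl member's reaction energy less the isobutyl member's, is what a formal exchange would cost or give: the trimethylsilyl member's reaction forwards together with the isobutyl member's backwards.

The step from electronic energy to free energy changes the reaction energy of the isobutyl member by +2.3 kcal/mol and that of the trimethylsilyl member by +1.9 kcal/mol; the difference reads -1.8 kcal/mol in electronic energy and -2.2 kcal/mol in free energy and so changes by 0.4 kcal/mol.

The count for this class covers 154 pairs built from 112 reactions: the median sizes are 2.7 kcal/mol for the shift of a reaction energy and 0.3 kcal/mol for the change of a difference; in eight pairs out of ten the change stays at 0.8 kcal/mol or less; of 132 pairs with a lower member in electronic energy, that member is still the lower in free energy in 125, the other one in none, and the call is too close in 7; this pair is one of the pairs counted for the class.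

On a further pair from this class, estimate the difference in free energy by the one in electronic energy; eight times out of ten the two lie within 0.8 kcal/mol; in 125 of the 132 ranked pairs the lower member stays the same; one reaction energy alone shifts by 2.7 kcal/mol in the median, at least double the 0.3 kcal/mol of a difference; agreement between the two settings is counted; the accuracy of the harmonic treatment is a separate matter.

In this pair the difference changes by 0.4 kcal/mol, within the rule's 0.8 kcal/mol; in electronic energy as in free energy, the lower reaction energy belongs to the trimethylsilyl member.

How often such an estimate holds was counted on some computed cases of the class; for further cases it may hold less often.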